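Let us read the two starting molecules before anything else. The first is `N#CCN=[N+]=[N-]`, with labels `N#CC[N:2]=[N+:4]=[N-:7]`. What sits on N2? A methylene group that carries a cyano group. N2 is joined to N4, and N4 to the terminal N7; as drawn, N4 bears a positive formal charge and N7 a negative one. The second molecule is `C/C=C/C`, with labels `C/[CH:1]=[CH:3]/C`. You see a carbon-carbon double bond between C1 and C3, each of these carbons holding one methyl group and one hydrogen, the two methyl groups on opposite sides of the double bond.

Now look at the product, `C[C@@H:1]1[C@@H:3](C)[N:7]=[N:4][N:2]1CC#N`. Which bonds must appear? N2-C1 forms and N7-C3 forms. C1-C3 drops to a single bond, and N2-N4 drops to a single bond as well. The product as drawn holds a five-membered ring. And at the saddle point? There the reacting atoms C1, N2, N4, N7 and C3 make up a ring of five atoms.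

The saddle point and the minima on both sides were optimised at B3LYP-D3(BJ)/def2-SVP; each of the other levels you will meet is a single point on those geometries. What remains open, then? How high is the barrier, and by how much does the number differ when another level is named beside it?

One convention comes ahead of the energies: unless something else is named, an energy here is an electronic energy at B3LYP-D3(BJ)/def2-SVP in the gas phase, and a barrier is counted from the separated molecules.

Take the barriers level by level. For this saddle point, on the geometries optimised at B3LYP-D3(BJ)/def2-SVP, the saddle point's and those of the minima on both sides, the barrier in electronic energy above the separated molecules in the gas phase comes to 12.5 kcal/mol at B3LYP-D3(BJ)/def2-SVP, 16.2 kcal/mol at B3LYP-D3(BJ)/def2-TZVP, 16.1 kcal/mol at M06-2X/6-31G(d), 19.0 kcal/mol at ωB97M-V/def2-TZVP, 17.6 kcal/mol at ωB97X-D/6-311+G(d,p) and 20.7 kcal/mol at ωB97X-D/def2-TZVP.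

Next, what does the reaction give back? The geometry's own level yields a reaction energy of -32.5 kcal/mol in electronic energy between the separate, relaxed molecules of the two sides at B3LYP-D3(BJ)/def2-SVP in the gas phase. The second level in our order has a reaction energy of -26.3 kcal/mol in electronic energy between the separate, relaxed molecules of the two sides at B3LYP-D3(BJ)/def2-TZVP//B3LYP-D3(BJ)/def2-SVP in the gas phase. You then find a reaction energy of -40.1 kcal/mol in electronic energy between the separate, relaxed molecules of the two sides at M06-2X/6-31G(d)//B3LYP-D3(BJ)/def2-SVP in the gas phase. After it stands a reaction energy of -35.9 kcal/mol in electronic energy between the separate, relaxed molecules of the two sides at ωB97M-V/def2-TZVP//B3LYP-D3(BJ)/def2-SVP in the gas phase. The two remaining levels come out with a reaction energy of -37.0 kcal/mol in electronic energy between the separate, relaxed molecules of the two sides at ωB97X-D/6-311+G(d,p)//B3LYP-D3(BJ)/def2-SVP in the gas phase and a reaction energy of -33.3 kcal/mol in electronic energy between the separate, relaxed molecules of the two sides at ωB97X-D/def2-TZVP//B3LYP-D3(BJ)/def2-SVP in the gas phase.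

Now the shifts, in the same order of levels. Set against B3LYP-D3(BJ)/def2-SVP, B3LYP-D3(BJ)/def2-TZVP//B3LYP-D3(BJ)/def2-SVP raises the barrier, counted from the separated molecules, by 3.7 kcal/mol, both in electronic energy in the gas phase. Set against B3LYP-D3(BJ)/def2-SVP, M06-2X/6-31G(d)//B3LYP-D3(BJ)/def2-SVP raises the barrier, counted from the separated molecules, by 3.7 kcal/mol, both in electronic energy in the gas phase. Set against B3LYP-D3(BJ)/def2-SVP, ωB97M-V/def2-TZVP//B3LYP-D3(BJ)/def2-SVP raises the barrier, counted from the separated molecules, by 6.5 kcal/mol, both in electronic energy in the gas phase. Set against B3LYP-D3(BJ)/def2-SVP, ωB97X-D/6-311+G(d,p)//B3LYP-D3(BJ)/def2-SVP raises the barrier, counted from the separated molecules, by 5.1 kcal/mol, both in electronic energy in the gas phase. Set against B3LYP-D3(BJ)/def2-SVP, ωB97X-D/def2-TZVP//B3LYP-D3(BJ)/def2-SVP raises the barrier, counted from the separated molecules, by 8.2 kcal/mol, both in electronic energy in the gas phase.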